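`O=C(C(F)(F)F)/[CH:8]=[CH:6]\[O:5][CH2:7][C:4]#[CH:3]`

The bond to be made is C8-C3 and the bond to be broken is O5-C7, both read from the reaction as drawn: `O=C(C(F)(F)F)/[CH:8]=[CH:6]\[O:5][CH2:7][C:4]#[CH:3]>>O=C(C(F)(F)F)[C@H:8]([CH:3]=[C:4]=[CH2:7])[CH:6]=[O:5]`.

The step drawn here, read from left to right, is a propargyl Claisen-type [3,3]-sigmatropic rearrangement to an allene.

The reactant is an open-chain propargyl vinyl ether, in which O5 joins the alkene carbon C6 to the methylene carbon C7. C7 carries the alkyne, whose end C3 bears one hydrogen. The other alkene carbon, C8, bears one hydrogen and the trifluoroacetyl group, and this group stands cis to O5 across the C8-C6 double bond. The product is an open-chain dicarbonyl compound with an allene chain. Its C8 is a stereocentre holding one hydrogen, the trifluoroacetyl group, a formyl group and the allene chain, attached through C3. The new bond C8-C3 joins the alkyne end of the reactant to its alkene carbon. With O5-C7 lost, C6-O5 rises to a double bond, and C6 and O5 make up the formyl group. C8-C6 drops to a single bond. C7-C4 rises to a double bond, and C7 is the methylene end of the allene. C4-C3 is reduced from a triple to a double bond, and C4 is the allene's middle carbon.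

The two levels differ in how the energy is computed, not in the structures: the geometries are those of B3LYP-D3(BJ)/def2-SVP; electronic energies in the gas phase are used throughout; a reaction energy is the difference between the reactant and the product, each at its lowest located minimum. This step's reaction energy is -13.8 kcal/mol at M06-2X/def2-TZVP and -17.0 kcal/mol at ωB97M-V/def2-TZVP: the reaction energy shifts by -3.2 kcal/mol. Over 197 counted steps of this class, the same change of level shifts the reaction energy by -3.1 kcal/mol in the median, by -3.8 kcal/mol to -2.7 kcal/mol in eight of ten; this step is among those counted and lies inside that span. As to a further step of the class, the class's rule gives that step's reaction energy at ωB97M-V/def2-TZVP as the one at M06-2X/def2-TZVP less 3.1 kcal/mol, usually to within 0.7 kcal/mol (how far that span reaches from its median); the margin is on the shift between the two levels alone, not on how accurate either level is. Worked on this step, -13.8 kcal/mol less 3.1 kcal/mol makes -16.9 kcal/mol; the calculation at ωB97M-V/def2-TZVP has -17.0 kcal/mol, 0.1 kcal/mol away, inside the margin.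

How often such an estimate holds was counted on some computed cases of the class; for further cases it may hold less often.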